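`C[C:6]1=[CH:9][S:7][C@H:1]1OC(F)(F)F>>C/[C:6]([CH:9]=[S:7])=[CH:1]\OC(F)(F)F`

`CC(C)O[C@@H:1]1[C:6](C)=[CH:9][S:7]1>>CC(C)O/[CH:1]=[C:6](\C)[CH:9]=[S:7]`

As drawn, from left to right, either reaction is a four-electron ring opening of a 2H-thiete.

The single change between the two structures is the group on C1: the trifluoromethoxy member carries a trifluoromethoxy group there, the isopropoxy member an isopropoxy group, each bound to C1 through its oxygen. Each reactant is a four-membered ring holding one sulfur and three carbons. Around the ring run S7, C1, C6 and C9. C1 is the saturated ring carbon and bears a hydrogen beside the varied group. C6 carries a methyl group and is joined by the ring double bond to C9, which bears a hydrogen and is bonded to S7. In both reactions S7-C1 breaks, and no new bond forms between atoms that were apart. S7-C9 rises to a double bond, C6-C1 rises to a double bond, and C9-C6 drops to a single bond. The varied group sits directly on a reacting atom: C1 is one end of the breaking bond. The three fluorines of the one group and the two methyl groups of the other lie beyond its oxygen. Each product is an open-chain thioaldehyde, with S7 terminal and the varied group on the alkene carbon C1.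

The numbers compared are electronic energies at B3LYP-D3(BJ)/def2-SVP; gaps of 1.0 kcal/mol or less are left uncalled; both media use one set of geometries, optimised in the gas phase; both members' barriers are counted from the reactant at its lowest located minimum. The trifluoromethoxy member's barrier stands at 16.3 kcal/mol and the isopropoxy member's at 8.8 kcal/mol in the gas phase: the isopropoxy member has the lower barrier, by 7.5 kcal/mol. For the trifluoromethoxy member the barrier in a conductor-like polarizable continuum model of toluene is 16.1 kcal/mol, for the isopropoxy member it is 7.6 kcal/mol, a gap of 8.5 kcal/mol with the isopropoxy member as the lower. The barriers move by -0.2 kcal/mol for the trifluoromethoxy member and by -1.2 kcal/mol for the isopropoxy member between the gas phase and the conductor-like model of toluene; the gap, the isopropoxy member's barrier less the trifluoromethoxy member's, goes from -7.5 kcal/mol to -8.5 kcal/mol: a move of 1.0 kcal/mol. Over 120 counted pairs, made of 97 reactions of this class, a barrier's move has a median size of 0.6 kcal/mol, a gap's move one of 0.2 kcal/mol, and eight of ten gaps move by no more than 0.5 kcal/mol; of the 76 pairs with a called gap in the gas phase the order is the same in the conductor-like model of toluene for 73, the other way round for none and too close to call for 3; this pair is among those counted. For a further pair of this class, take the gap in the gas phase as the estimate of the gap in the conductor-like model of toluene, usually to within 0.5 kcal/mol; a single barrier is another matter: its median move, 0.6 kcal/mol, is at least twice the gap's, 0.2 kcal/mol; how true the continuum model is lies outside these numbers. This pair's own move of the gap, 1.0 kcal/mol, lies beyond the 0.5 kcal/mol that covers eight cases of ten; the isopropoxy member has the lower barrier in the gas phase and in the conductor-like model of toluene alike: the order holds.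

How often such an estimate holds was counted on some computed cases of the class; for further cases it may hold less often.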